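Question: for the ring opening of `C[C@H:7]1[CH:4]=[CH:6][NH:8][C:2]1=O` to `[H]/N=C/C=C(/C)C=O`, how high is the barrier, and how does that number move when the same stationary points are evaluated at other levels?

The bonds change within a ring of six reacting atoms at the saddle point: H7, C2, N8, C6, C4 and C7. With labels the reaction is `C[C@@H:7]1[C:2](=O)[NH:8][CH:6]=[CH:4]1>>[H]/[N:8]=[CH:6]/[CH:4]=[C:7](/C)[CH:2]=O`. In the reactant, C7 carries a methyl group and H7, and it is joined to the carbonyl carbon C2 on one side and to C4 on the other. C2 is bonded to N8, N8 to C6, and C6 to C4 by a double bond. The product is an open chain. C7-H7 breaks and C2-H7 forms, so the hydrogen passes from C7 to the neighbouring carbonyl carbon, which ends as an aldehyde carbon. N8-C2 breaks, and that opens the lactam. Along the rest of the chain the double bonds change places. C7-C4 rises to a double bond. C4-C6 drops to a single bond. C6-N8 rises to a double bond, and N8 keeps its own hydrogen and ends as an imine nitrogen.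

Two bonds are lost and one is made in this step. What does the climb to the saddle point cost, and where does the open chain lie against the ring? A convention comes before the energies: unless something else is named, an energy here is an electronic energy at B3LYP-D3(BJ)/def2-SVP in the gas phase, and a barrier is counted from the minimum at the reactant end of the path. For the barrier the calculation gives a barrier in electronic energy above the minimum at the reactant end of the path at B3LYP-D3(BJ)/def2-SVP in the gas phase that comes to 51.9 kcal/mol. For the open chain against the ring it gives a reaction energy of 30.8 kcal/mol in electronic energy between the minima at the two ends of the path at B3LYP-D3(BJ)/def2-SVP in the gas phase.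

How does the barrier respond to each change of level? The next entry keeps the basis set: in electronic energy in the gas phase, the change from B3LYP-D3(BJ)/def2-SVP to B3LYP/def2-SVP//B3LYP-D3(BJ)/def2-SVP moves the barrier, counted from the minimum at the reactant end of the path, by 0.2 kcal/mol, which counts as about the same. Then comes a level with another basis set: in electronic energy in the gas phase, the change from B3LYP-D3(BJ)/def2-SVP to M06-2X/def2-TZVP//B3LYP-D3(BJ)/def2-SVP raises the barrier, counted from the minimum at the reactant end of the path, by 1.2 kcal/mol. For the third, in electronic energy in the gas phase, the change from B3LYP-D3(BJ)/def2-SVP to ωB97M-V/def2-TZVP//B3LYP-D3(BJ)/def2-SVP moves the barrier, counted from the minimum at the reactant end of the path, by 1.0 kcal/mol, which counts as about the same. Set side by side, with the saddle point and the minima on both sides kept as optimised at B3LYP-D3(BJ)/def2-SVP, the barrier in electronic energy above the minimum at the reactant end of the path in the gas phase comes to 51.9 kcal/mol at B3LYP-D3(BJ)/def2-SVP, 51.7 kcal/mol at B3LYP/def2-SVP, 53.0 kcal/mol at M06-2X/def2-TZVP and 52.9 kcal/mol at ωB97M-V/def2-TZVP.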